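Which bonds change in the step `C[N:5]=[CH2:3].C[O:6][CH2:1]C>>C[N:5]([CH2:3][O:6]C)[CH2:1]C`, and how high is its barrier? C1-N5 and O6-C3 have to be made, C1-O6 has to be broken, and C3-N5 drops to a single bond. The bonds that change in this step: a carbon-nitrogen bond forms, a carbon-oxygen bond forms, a carbon-oxygen bond breaks and a carbon-nitrogen double bond becomes a single bond; the members of its class, steps that start from two molecules, drawn from a public data set and recomputed here, share this pattern. For the class it counts which bonds change and which of them share an atom, nothing else in the molecules; no member has more than 10 non-hydrogen atoms.

One molecule, `C[N:5]=[CH2:3]`, is an imine: C3 is a methylene end with two hydrogens, double-bonded to N5, and N5 bears one methyl group and no hydrogen. The other molecule, `C[O:6][CH2:1]C`, is ethyl methyl ether: O6 bears a methyl group and the ethyl group, and C1 is the methylene carbon of that ethyl group, with two hydrogens and a methyl group of its own. Neither molecule carries a formal charge. The ether is cut into two fragments, the ethyl group on C1 and the methoxy group on O6, and the imine takes one fragment at each end of C3-N5. At the saddle point the reacting atoms C1, N5, C3 and O6 form a ring of four atoms. The product, `C[N:5]([CH2:3][O:6]C)[CH2:1]C`, is a tertiary amine and an ether in one: N5 now bears three carbons, namely the methyl group, the ethyl group through C1, and C3, while C3 now stands between N5 and O6 as a methylene carbon.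

The two barriers told here count from the separated molecules; in this class two molecules meet at the saddle point; all at B3LYP-D3(BJ)/def2-SVP, geometries and harmonic frequencies too, as ideal gases at 298.15 K and 1 atm each. Three terms lead from the electronic barrier to the free energy of activation: zero-point energy, thermal enthalpy, and minus the temperature times the entropy, each as a change. This step has an electronic barrier of 68.5 kcal/mol; in free energy it stands at 79.3 kcal/mol: a correction of +10.8 kcal/mol. At the saddle point the two partners travel and tumble as one body; the free motion that is lost shows in the entropy term, +11.5 kcal/mol by itself. In the 65 steps counted for this class the median correction is +12.3 kcal/mol, four in five from +10.7 kcal/mol to +14.0 kcal/mol; this step's correction lies inside that range. A margin of 1.7 kcal/mol around the electronic barrier plus 12.3 kcal/mol took in at least four in five of these steps: keep it for a further step. This step's own sum, 80.8 kcal/mol, misses the computed 79.3 kcal/mol by 1.5 kcal/mol: inside the margin.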